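`Br[c:5]1[cH:3][cH:2]o[cH:1]1.CO/[CH:4]=[CH:6]/C#N`

I start with the ring of reacting atoms at the saddle point. It has six members: C1, C5, C3 and C2 from the bromofuran `Brc1ccoc1`, C4 and C6 from the alkene `CO/C=C/C#N`. I write the step out with labels: `Br[c:5]1[cH:3][cH:2]o[cH:1]1.CO/[CH:4]=[CH:6]/C#N>>CO[C@H:4]1[C@@H:2]2O[C@@H:1]([C:5](Br)=[CH:3]2)[C@@H:6]1C#N`.

Now the bonds, one at a time. C2-C4 forms. C1-C6 forms. C4 carries the methoxy group, C6 the cyano group, C5 the bromine. Inside the furan, C2-C3 drops to a single bond and C5-C1 drops to a single bond. C3-C5 rises to a double bond. In the alkene, C4-C6 drops to a single bond. The product is `CO[C@@H:4]1[C@@H:6](C#N)[C@H:1]2O[C@@H:2]1[CH:3]=[C:5]2Br`, with the ring oxygen as a bridge between C1 and C2. The approach is exo. Good, the step is clear.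

Next I need energies, and a convention for them. Here the level is B3LYP-D3(BJ)/def2-SVP in the gas phase and the energies are given in electronic energy, unless something else is named; a barrier is counted from the separated molecules. The saddle point and the minima on both sides were optimised at this level. Every other level is a single point on those same structures.

What do I want to know? How does the barrier of this one step differ when I go from the geometry's own level to each of the others? By how much, and which way? I leave that open and take the levels in turn.

I begin with the shifts. For the Minnesota level, in electronic energy in the gas phase, the change from B3LYP-D3(BJ)/def2-SVP to M06-2X/6-31G(d)//B3LYP-D3(BJ)/def2-SVP moves the barrier, counted from the separated molecules, by 0.8 kcal/mol, which counts as about the same. I note it and move on. Then, in electronic energy in the gas phase, the change from B3LYP-D3(BJ)/def2-SVP to PBE0-D3(BJ)/def2-SVP//B3LYP-D3(BJ)/def2-SVP lowers the barrier, counted from the separated molecules, by 3.9 kcal/mol. Now the two levels with the triple-zeta basis set. For one of them, in electronic energy in the gas phase, the change from B3LYP-D3(BJ)/def2-SVP to ωB97M-V/def2-TZVP//B3LYP-D3(BJ)/def2-SVP raises the barrier, counted from the separated molecules, by 2.5 kcal/mol. For the other, in electronic energy in the gas phase, the change from B3LYP-D3(BJ)/def2-SVP to ωB97X-D/def2-TZVP//B3LYP-D3(BJ)/def2-SVP raises the barrier, counted from the separated molecules, by 4.9 kcal/mol.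

The shifts are down. Now I want the barriers themselves, side by side: with the saddle point and the minima on both sides kept as optimised at B3LYP-D3(BJ)/def2-SVP, the barrier in electronic energy above the separated molecules in the gas phase comes to 23.8 kcal/mol at B3LYP-D3(BJ)/def2-SVP, 22.8 kcal/mol at B3LYP-D3(BJ)/6-31G(d), 23.0 kcal/mol at M06-2X/6-31G(d), 19.9 kcal/mol at PBE0-D3(BJ)/def2-SVP, 26.3 kcal/mol at ωB97M-V/def2-TZVP and 28.7 kcal/mol at ωB97X-D/def2-TZVP.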